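As drawn, a carbonyl oxygen sits on one ring carbon and an aryl group on the other: `O=[c:1]1[o:4][c:5](-c2cccc(-c3ccc(F)cc3)c2)[n:9][s:7]1>>O=[C:1]=[O:4].Fc1ccc(-c2cccc([C:5]#[N+:9][S-:7])c2)cc1`. The step drawn here, read from left to right, is a loss of carbon dioxide from a 1,3,4-oxathiazol-2-one to a nitrile sulfide. The reactant holds one five-membered ring made up of two carbons, one oxygen, one nitrogen and one sulfur, and a pair of linked benzene rings is attached to it. Round the ring by labels, C1 carries the exocyclic carbonyl oxygen and is bonded to O4 and S7. O4 links C1 to C5. C5 is bonded to O4 and N9 and carries the aryl group. N9 lies between C5 and S7, and neither N9 nor S7 bears a substituent. The aryl group on C5 is a phenyl ring. At a position meta to C5, this ring bears a second phenyl ring, and that second ring has a fluorine para to the bond between the two rings. None of these aryl atoms carries a label, and no bond of the aryl group stands among those that change.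

Two bonds break, C5-O4 and S7-C1, and both are ring bonds, so the ring is gone on the right-hand side and two separate molecules stand there. C1-O4 rises to a double bond, which gives carbon dioxide, with C1 between O4 and the former carbonyl oxygen. In the other product, C5-N9 is a triple bond. C5 there bears the aryl group and N9, the nitrogen carries a formal positive charge, and the terminal sulfur S7 carries a formal negative charge. The nitrogen-sulfur bond of the ring remains in this product, drawn as a single bond on both sides.

Both barriers count from the reactant at its lowest located minimum, at B3LYP-D3(BJ)/def2-SVP, with geometries and harmonic frequencies of that level, as an ideal gas at 298.15 K and 1 atm; in this class one molecule passes through the saddle point. Added here are the changes in zero-point energy and thermal enthalpy and the entropy term, which is minus the temperature times the change in entropy. 33.7 kcal/mol in electronic energy, 30.5 kcal/mol in free energy: a correction of -3.2 kcal/mol. By itself the entropy term is -1.7 kcal/mol: on one molecule's way to the saddle point, translation and nearly all rotation stay as they were. 197 reactions of the class are counted: their median correction is -3.4 kcal/mol, and four of five run from -4.0 kcal/mol to -2.9 kcal/mol; here it lies inside that range. A margin of 0.6 kcal/mol around the electronic barrier less 3.4 kcal/mol took in at least four in five of these reactions: keep it for a further reaction. Here: 30.3 kcal/mol with the median correction, 30.5 kcal/mol by the calculation: 0.2 kcal/mol apart, inside the margin. This step's electronic barrier is better taken from ωB97M-V/def2-TZVP, which on the same geometries gives 41.3 kcal/mol.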